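Start with what sits on the reacting atoms in `CC(=O)/[CH:1]=[N+:3](/C)[O-:5].CC(C)O[CH:4]=[CH2:2]>>CC(=O)[C@H:1]1[N:3](C)[O:5][CH2:2][C@@H:4]1OC(C)C`. C1 carries an acetyl group and has a double bond to N3, and N3 carries a methyl group and O5. On the other partner, C4 carries an isopropoxy group and C2 is a plain methylene end. The bonds C1-C4 and O5-C2 form, and a five-membered ring closes over C1, N3, O5, C2 and C4. C1-N3 drops to a single bond, and so does C4-C2. As drawn, from left to right, this step is a 1,3-dipolar cycloaddition of a nitrone to an alkene. The transition state in question is endo, with the acetyl carbonyl group s-trans to the C1-N3 double bond.

The forecaster reasoned that the acetyl group would pull electron density from the nitrone and that the isopropoxy group would push density into the alkene. It expected the strongest donation to come from C2 meeting C1. The forecaster judged that joining C1 to C4 would work against that polarisation and would add to the barrier. The forecaster reasoned that turning two pi bonds into two sigma bonds would strongly favour the product. It expected the lost conjugation between the acetyl group and the nitrone to take some of that back, along with the cost of the new ring.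

For numbers, here the level is ωB97M-V/def2-TZVP//B3LYP-D3(BJ)/def2-SVP in the gas phase, energies are told in electronic energy and a barrier is measured from the separated molecules, save where something else is named. The calculation places the saddle point at a 15.9 kcal/mol barrier above the separated molecules, in electronic energy at ωB97M-V/def2-TZVP//B3LYP-D3(BJ)/def2-SVP in the gas phase. The blind forecast of 14.0 kcal/mol for the barrier in electronic energy above the separated molecules at ωB97M-V/def2-TZVP//B3LYP-D3(BJ)/def2-SVP in the gas phase proved 1.9 kcal/mol too low, which counts as a hit.

Now the kind of energy. Zero-point energy is the vibrational energy that a molecule keeps even at absolute zero. With it included, the climb is a 16.7 kcal/mol barrier above the separated molecules, in electronic energy with zero-point energy at ωB97M-V/def2-TZVP//B3LYP-D3(BJ)/def2-SVP in the gas phase. Enthalpy gives a 16.2 kcal/mol barrier above the separated molecules, in enthalpy at ωB97M-V/def2-TZVP//B3LYP-D3(BJ)/def2-SVP in the gas phase. Free energy comes to a 29.5 kcal/mol barrier above the separated molecules, in free energy (harmonic, 1 atm) at ωB97M-V/def2-TZVP//B3LYP-D3(BJ)/def2-SVP in the gas phase. The Grimme treatment of the low modes gives a 30.5 kcal/mol barrier above the separated molecules, in free energy (low modes after Grimme, 1 atm) at ωB97M-V/def2-TZVP//B3LYP-D3(BJ)/def2-SVP in the gas phase. A change of standard state brings a 27.6 kcal/mol barrier above the separated molecules, in free energy (harmonic, 1 M) at ωB97M-V/def2-TZVP//B3LYP-D3(BJ)/def2-SVP in the gas phase, and for the Grimme treatment a 28.6 kcal/mol barrier above the separated molecules, in free energy (low modes after Grimme, 1 M) at ωB97M-V/def2-TZVP//B3LYP-D3(BJ)/def2-SVP in the gas phase.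

Next, the starting point of the count. The two partners can be taken apart, or from the complex that they form at the reactant end of the path. Counted from the complex of the two partners the barrier in electronic energy at B3LYP-D3(BJ)/def2-SVP in the gas phase is 8.1 kcal/mol higher than counted from the separated molecules. One caution: in a basis of this size each partner borrows the other's basis functions once the two are close, which lowers the complex and the transition state by a few kcal/mol against the separated molecules (basis-set superposition). The climb comes to a 21.7 kcal/mol barrier above the complex of the two partners, in electronic energy at ωB97M-V/def2-TZVP//B3LYP-D3(BJ)/def2-SVP in the gas phase. Its free-energy counterpart is a 24.4 kcal/mol barrier above the complex of the two partners, in free energy (harmonic, 1 atm) at ωB97M-V/def2-TZVP//B3LYP-D3(BJ)/def2-SVP in the gas phase.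

Last comes where the step leads. The path ends with a -24.8 kcal/mol reaction energy between the minima at the two ends of the path, in electronic energy at ωB97M-V/def2-TZVP//B3LYP-D3(BJ)/def2-SVP in the gas phase. The geometry level has a -16.5 kcal/mol reaction energy between the minima at the two ends of the path, in electronic energy at B3LYP-D3(BJ)/def2-SVP in the gas phase. The calculation also has a -30.7 kcal/mol reaction energy between the separate, relaxed molecules of the two sides, in electronic energy at ωB97M-V/def2-TZVP//B3LYP-D3(BJ)/def2-SVP in the gas phase. On the energy of the whole reaction, the blind forecast of -28.0 kcal/mol for the reaction energy in electronic energy between the separate, relaxed molecules of the two sides at ωB97M-V/def2-TZVP//B3LYP-D3(BJ)/def2-SVP in the gas phase proved 2.7 kcal/mol too high.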